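The question is which bonds change in the step `O=C(C1CC1)[C@@H]1C[C@@H:6]2[CH:7]=[N:1][C@H:2]1[N:4]=[N:8]2>>O=C(C1CC1)[C@@H]1C[CH:6]=[CH:7][N:1]=[CH:2]1.[N:8]#[N:4]`, and how high its barrier is.

No new bond forms between atoms that are apart in the reactant, and two bonds have to break: C6-N8 and N4-C2. Every other change is a change of order in a bond that stays. C6-C7 rises to a double bond. C2-N1 rises to a double bond. N1-C7 drops to a single bond. N8-N4 rises to a triple bond, and these two nitrogen atoms leave as molecular nitrogen, `N#N`.

The reactant `O=C(C1CC1)[C@@H]1C[C@@H:6]2[CH:7]=[N:1][C@H:2]1[N:4]=[N:8]2` shows where these bonds lie. It is a bicycle with C6 and C2 as its bridgeheads, and three bridges of two atoms each join them. One bridge is N8 and N4, linked by a nitrogen-nitrogen double bond, with N8 on C6 and N4 on C2. The second is C7 and N1, linked by a carbon-nitrogen double bond, with C7 on C6 and N1 on C2. The third is a methylene group on C6 and a ring carbon on C2, and that ring carbon carries the cyclopropyl ketone group. Any two of the bridges close a ring of six atoms. The ring through C6, N8, N4, C2, N1 and C7 contains every bond on the list above.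

Take away the bridge of N8 and N4, and the other two bridges remain as one ring of six atoms, `O=C(C1CC1)[C@H]1[CH:2]=[N:1][CH:7]=[CH:6]C1`. In it, C6 and C7 are joined by a double bond, N1 and C2 are joined by a double bond, and the single bond N1-C7 stands between them. The methylene group, the ring carbon, the ketone and the cyclopropyl ring keep their bonds. One molecule gives two.

The height of the barrier to this loss of nitrogen comes next.

No structure was relaxed in a solvent: each number there rests on single points at the gas-phase geometries and is set against the gas phase; energies are electronic, at B3LYP-D3(BJ)/def2-SVP, the barrier counted from the minimum at the reactant end of the path; 0.5 kcal/mol or less counts as about the same.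

For this step the calculation finds a barrier of 7.9 kcal/mol in the gas phase.

Acetonitrile raises the barrier by 1.7 kcal/mol in the conductor-like model and raises it by 2.3 kcal/mol in SMD.

Toluene raises the barrier by 1.0 kcal/mol in the conductor-like model and raises it by 1.2 kcal/mol in SMD.

In the conductor-like model the barrier comes out 0.7 kcal/mol higher in acetonitrile than in toluene.

Charges are IAO charges.

The labelled atoms, as drawn, are the bridgehead carbons C2 and C6, the ring carbon C7, the ring nitrogen N1 and the two bridge nitrogens N4 and N8, and at them C6-N8 and N4-C2 break, C6-C7 and C2-N1 rise to double bonds, N1-C7 drops to a single bond and N8-N4 rises to a triple bond.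

Signs aside, the labelled atoms bear about as much charge at the transition state as at the reactant end of the path.

Take 100 steps computed alike whose labelled atoms bear about as much charge, signs aside, at the transition state: acetonitrile in the conductor-like model lowers the barrier in 51 of them, leaves it about the same in 33 and raises it in 16; this step is among the 16 with the higher barrier; in SMD acetonitrile raises this step's barrier.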